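What the forecaster could see: the structures, the list of bonds that change, the level and the medium. What it could not see: any number from the calculation. The step as written: `O=[C:1]1[O:9][CH2:6][CH2:8][N:4]1O>>O/[N:4]=[CH:8]/[CH3:6].O=[C:1]=[O:9]`.

Reading the reactant `O=[C:1]1[O:9][CH2:6][CH2:8][N:4]1O` around the ring: C1 holds the carbonyl oxygen outside the ring and is bonded to O9 and N4, O9 is bonded to C6, C6 to C8, and C8 back to N4, which closes a ring of five atoms. N4 also bears the hydroxyl group. C6 and C8 are both methylene carbons, and H8 is one of the two hydrogens on C8. The products are the oxime `[CH3:6]/[CH:8]=[N:4]/O` and carbon dioxide `O=[C:1]=[O:9]`. So three bonds break, C8-H8, N4-C1 and C6-O9, and one forms, C6-H8, which puts H8 on the neighbouring carbon. C8-N4 rises to a double bond, and C1-O9 rises to a double bond. C1 leaves with O9 and the carbonyl oxygen as carbon dioxide, and the hydroxyl group stays on N4.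

The forecaster pictured all four forming and breaking bonds changing in a single event. It reasoned that C6 would turn electron-poor as O9 departed. It reasoned that H8 would then cross over from C8 and that N4 would push electron density into C8. It expected H8 to be nearly symmetrically bridged between C8 and C6, with C6-H8 somewhat the longer of the two. It judged carbon dioxide an excellent leaving unit that should keep the cost from being prohibitive. It thought a charge-separated transition state with a bridging hydrogen and four bonds in play should still exact its price, and it committed to a figure for the barrier. It expected the bonds to C1 and O9 to be stretched a good way and the double bond of the oxime to be unfinished, so it concluded that the transition state would sit near the middle of the path.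

Now the calculation, with the convention noted once for my later self: what follows is electronic energy at M06-2X/def2-TZVP on geometries from B3LYP-D3(BJ)/def2-SVP in the gas phase wherever nothing else is named, with each barrier counted from the minimum at the reactant end of the path. How high is the pass? The calculation gives a 69.9 kcal/mol barrier in electronic energy above the minimum at the reactant end of the path at M06-2X/def2-TZVP//B3LYP-D3(BJ)/def2-SVP in the gas phase. The blind forecast of 58.0 kcal/mol for the barrier in electronic energy above the minimum at the reactant end of the path at M06-2X/def2-TZVP//B3LYP-D3(BJ)/def2-SVP in the gas phase lies 11.9 kcal/mol under the calculated value. For the step as a whole there is a -12.2 kcal/mol reaction energy in electronic energy between the minima at the two ends of the path at M06-2X/def2-TZVP//B3LYP-D3(BJ)/def2-SVP in the gas phase.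

Next the saddle point itself, which has a single imaginary frequency of 1123i cm-1. What moves in that mode? C6-H8 makes up 67% of the stretching of the four forming and breaking bonds in the imaginary mode, and C8-H8 makes up 27% of the stretching of the four forming and breaking bonds in the imaginary mode. For the two ring bonds, C6-O9 makes up 4% of the stretching of the four forming and breaking bonds in the imaginary mode, and N4-C1 makes up 2% of the stretching of the four forming and breaking bonds in the imaginary mode.

Where does H8 sit? It starts on C8 with a C8-H8 distance of 1.10 Å at the reactant end of the path. Stretched, that bond comes to a C8-H8 distance of 1.26 Å at the transition state. The forecast of 1.30 Å for C8-H8 is 0.04 Å longer than the calculated value and counts as a hit. On the receiving carbon the finished bond has a C6-H8 distance of 1.10 Å at the product end of the path. In the making, it stands at a C6-H8 distance of 1.51 Å at the transition state. The forecast of 1.38 Å for C6-H8 is 0.13 Å shorter than the calculated value.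

Now the ring. Its two bonds begin with an N4-C1 distance of 1.39 Å at the reactant end of the path and a C6-O9 distance of 1.44 Å. They stretch to an N4-C1 distance of 1.56 Å at the transition state and a C6-O9 distance of 2.28 Å.

How far has each bond come? For the bookkeeping, charges are IAO charges and bond orders are Wiberg bond orders in the IAO basis, at B3LYP-D3(BJ)/def2-SVP. The two bonds headed for double-bond character come in as C8-N4 with a bond order of 1.22 at the transition state and C1-O9 with a bond order of 1.50. The bond order of C6-O9 at the transition state, 0.24, is smaller than that of N4-C1, 0.76, and the bond order of C8-H8 at the transition state, 0.55, is smaller than that of N4-C1, 0.76. In terms of progress, C6-O9 has made 74% of its change in bond order at the transition state, and C8-H8 has made 42% of its change in bond order. In the remaining pair, C6-H8 has made 34% of its change in bond order, and N4-C1 has made 32% of its change in bond order. C6-H8 and N4-C1 are about equally far along at the transition state. As for sequence, along the path C6-O9 changes before N4-C1, and along the path C8-H8 and C6-H8 change together. Along the path the bonds change in one stage. The four forming and breaking bonds have made 45% of their change in bond order on average at the transition state. The blind forecast that the transition state would be central holds: the saddle point is central.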